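Reading the groups off the drawing, `CC[N+:9](=[CH2:2])[CH-:3][C:8]1=[C:4]([CH3:5])CCC1>>CC[N:9]([CH3:2])/[CH:3]=[C:8]1/CCC[C:4]1=[CH2:5]` has an ethyl group on N9 and a methyl group, C5, on the ring carbon C4. The step drawn here, read from left to right, is a [1,6] shift of hydrogen from a methyl group, cis to the dipole on the far carbon of the vinyl group, to the methylene end of a vinyl azomethine ylide, giving an N-methyl-1-aminodiene. In the reactant, N9 carries the formal positive charge and is double-bonded to the methylene carbon C2. The third neighbour of N9 is C3, which bears one hydrogen and the formal negative charge. C3 is joined to C8, and C8 is double-bonded to C4. C8 and C4 both belong to a five-membered carbocycle, and the other three ring atoms are methylene carbons. H5 is one of the three hydrogens on C5, and C2 bears two hydrogens. H5-C5 breaks and H5-C2 forms, which turns C2 into a methyl group on N9. N9-C2 drops to a single bond, and the product carries no formal charges. C8-C3 rises to a double bond and C4-C8 drops to a single bond. C5-C4 rises to a double bond, an exocyclic methylene on the ring of the product. Electronic energies in the gas phase, barriers from the reactant at its lowest located minimum; both levels on geometries from B3LYP-D3(BJ)/def2-SVP. From M06-2X/def2-TZVP to ωB97M-V/def2-TZVP this step's barrier goes from 9.0 kcal/mol to 8.2 kcal/mol: by -0.8 kcal/mol. The median move among 127 steps of its class computed alike is -0.6 kcal/mol; between -1.2 kcal/mol and 0.0 kcal/mol fall eight of ten moves: this step lies inside that span. On a next step computed alike the M06-2X/def2-TZVP barrier and the class's median together estimate the barrier that ωB97M-V/def2-TZVP would give, allowance 0.6 kcal/mol: of the steps counted, eight of ten or more bear that out. Left as they are, this step's two barriers are 0.8 kcal/mol apart; the sum with the median, 8.4 kcal/mol, is 0.2 kcal/mol off, within the allowance. This step is itself among the 127 steps counted.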